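What can be read off the drawings before anything is computed? The diene `C[Si](C)(C)[C:8]1=[CH:2]C[CH:7]=[CH:6]1` is a five-membered ring with a trimethylsilyl group on C8, an inner carbon of the diene. C8 is bonded to C2, one end of the diene. C7, the other end, is bonded to C6, and C6 to C8. A methylene group links C2 and C7. The aldehyde `FC[CH:4]=[O:5]` has a fluoromethyl group on its carbonyl carbon C4, and O5 is the other atom of the carbonyl. So the silyl group stands next to one reacting carbon, and the fluoromethyl group stands on another.

Which bonds must form? Two, and the ends of the diene can take the carbonyl in two ways. On the para paths, C7-C4 and C2-O5 form, as in `C[Si](C)(C)[C:8]1=[CH:2]C[CH:7]=[CH:6]1.FC[CH:4]=[O:5]>>C[Si](C)(C)[C:8]1=[CH:6][C@H:7]2C[C@@H:2]1[O:5][C@H:4]2CF`. On the meta paths, C2-C4 and C7-O5 form, as in `C[Si](C)(C)[C:8]1=[CH:2]C[CH:7]=[CH:6]1.FC[CH:4]=[O:5]>>C[Si](C)(C)[C:8]1=[CH:6][C@H:7]2C[C@@H:2]1[C@@H:4](CF)[O:5]2`. Each pairing goes by two names, endo and exo, which makes four paths from the same two molecules: endo para, endo meta, exo para and exo meta. In every drawn product, C2-C8, C6-C7 and C4-O5 drop to single bonds and C6-C8 rises to a double bond.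

What should set the four apart? The forecaster reasoned that the silyl group would make C2 the more nucleophilic end of the diene. It reasoned that C2 should pair with the electrophilic carbon C4, and that C7 should pair with O5. The forecaster expected that positive charge on the meta paths would build on a fragment holding C8, where silicon could help. It thought that the para paths would gain nothing of the kind. The forecaster judged that this electronic match would outweigh the size of the silyl group beside C2. It expected that both meta paths would lie below both para paths. The forecaster judged that the fluoromethyl group would be too small to open a wide gap between endo and exo. It expected that endo would lie slightly below exo within each pair.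

As the convention for every energy from here on, unless something else is named, barriers are counted from the separated molecules and given in electronic energy, in the gas phase, at ωB97M-V/def2-TZVP//B3LYP-D3(BJ)/def2-SVP. The blind forecast that the barriers would rise in the order the endo meta path, the exo meta path, the endo para path and the exo para path does not hold: in rising order of the barrier in electronic energy above the separated molecules at ωB97M-V/def2-TZVP//B3LYP-D3(BJ)/def2-SVP in the gas phase: the endo para path, 15.1 kcal/mol, and the endo meta path, 15.2 kcal/mol, about the same; the exo para path, 17.0 kcal/mol, and the exo meta path, 17.1 kcal/mol, about the same.

What do the transition states themselves look like? To ask how far each path has come, a measure is needed: bond orders are Wiberg bond orders in the IAO basis, at B3LYP-D3(BJ)/def2-SVP. Start with the endo para path, which shows lengths of 1.95 Å for C7-C4 and 2.09 Å for C2-O5 at the transition state of the endo para path and a synchronicity of 0.80 at the transition state of the endo para path. The two forming bonds have made 44% of their change in bond order on average at the transition state of the endo para path. The endo meta path has lengths of 1.96 Å for C2-C4 and 2.11 Å for C7-O5 at the transition state of the endo meta path and a synchronicity of 0.78 at the transition state of the endo meta path. The two forming bonds have made 43% of their change in bond order on average at the transition state of the endo meta path, and at the transition state of the endo meta path, C2-C4 is further along than C7-O5. Turning to the exo para path, the optimised structure has lengths of 1.95 Å for C7-C4 and 2.12 Å for C2-O5 at the transition state of the exo para path and a synchronicity of 0.77 at the transition state of the exo para path. C7-C4 is further along than C2-O5 at the transition state of the exo para path, and the two forming bonds have made 44% of their change in bond order on average at the transition state of the exo para path. The exo meta path shows lengths of 1.92 Å for C2-C4 and 2.16 Å for C7-O5 at the transition state of the exo meta path and a synchronicity of 0.73 at the transition state of the exo meta path. At the transition state of the exo meta path, C2-C4 is further along than C7-O5, and the two forming bonds have made 44% of their change in bond order on average at the transition state of the exo meta path. Where on the path do these structures stand? The transition state is central in all four paths.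

Is the gap between the two endo paths large enough to read? The barrier in electronic energy above the separated molecules at ωB97M-V/def2-TZVP//B3LYP-D3(BJ)/def2-SVP in the gas phase of the endo meta path and that of the endo para path lie 0.1 kcal/mol apart, which counts as about the same. For that pair, the endo para path and the endo meta path lie too close to name a winner. What separates endo from exo? Against the exo para path, the barrier in electronic energy above the separated molecules at ωB97M-V/def2-TZVP//B3LYP-D3(BJ)/def2-SVP in the gas phase of the endo para path lies 1.9 kcal/mol below that of the exo para path. Against the exo meta path, the barrier in electronic energy above the separated molecules at ωB97M-V/def2-TZVP//B3LYP-D3(BJ)/def2-SVP in the gas phase of the endo para path lies 2.0 kcal/mol below that of the exo meta path. Across the series, the calculation has a range of 2.0 kcal/mol between the lowest and the highest value of the barrier in electronic energy above the separated molecules at ωB97M-V/def2-TZVP//B3LYP-D3(BJ)/def2-SVP in the gas phase in the series.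

What about the products? In rising order of the reaction energy in electronic energy between the separate, relaxed molecules of the two sides at ωB97M-V/def2-TZVP//B3LYP-D3(BJ)/def2-SVP in the gas phase: the endo para path, -16.8 kcal/mol, and the endo meta path, -16.7 kcal/mol, and the exo meta path, -16.6 kcal/mol, and the exo para path, -16.5 kcal/mol, about the same.

One question remains: what do the same four barriers look like at the level of the geometries? The endo para path shows a barrier on the endo para path of 10.5 kcal/mol in electronic energy above the separated molecules at B3LYP-D3(BJ)/def2-SVP in the gas phase, and the endo meta path shows a barrier on the endo meta path of 9.1 kcal/mol in electronic energy above the separated molecules at B3LYP-D3(BJ)/def2-SVP in the gas phase. The exo para path shows a barrier on the exo para path of 12.2 kcal/mol in electronic energy above the separated molecules at B3LYP-D3(BJ)/def2-SVP in the gas phase, and the exo meta path shows a barrier on the exo meta path of 11.9 kcal/mol in electronic energy above the separated molecules at B3LYP-D3(BJ)/def2-SVP in the gas phase.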